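The bonds at issue are those of `[CH:3]#[N+:2][CH2-:9].C/[CH:4]=[CH:6]/Sc1ccccc1>>C[C@@H:4]1[CH:3]=[N:2][CH2:9][C@H:6]1Sc1ccccc1`: C3-C4 and C9-C6 have to be made, and none has to be broken outright.

As drawn, from left to right, this step is a 1,3-dipolar cycloaddition of a nitrile ylide to an alkene.

The nitrile ylide is a chain of three heavy atoms: C3, bearing one hydrogen, is triply bonded to N2, which carries the formal positive charge, and N2 is singly bonded to C9, a methylene end with the formal negative charge. The alkene carries a methyl group on C4 and a phenylthio group on C6, each of these carbons also bearing one hydrogen, and it is drawn trans, with methyl and sulfur on opposite sides of the double bond. The product is a neutral five-membered ring with one nitrogen atom in it. There, C3 is joined to C4 and C9 to C6, and C4-C6 drops to a single bond. The carbon-nitrogen triple bond of the ylide appears in the product as a double bond, and both formal charges are gone. C4 and C6 are stereocentres as drawn, each with a defined configuration.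

Reaction energies are differences between the separate, relaxed molecules of the two sides; one set of geometries, optimised at B3LYP-D3(BJ)/def2-SVP, serves both levels; the comparison is of electronic energies in the gas phase. For this step the calculation gives a reaction energy of -59.6 kcal/mol at B3LYP/def2-SVP and of -68.1 kcal/mol at B3LYP-D3(BJ)/def2-SVP; that is a shift of -8.5 kcal/mol. Within the class, over 262 counted steps, the shift has its median at -7.4 kcal/mol; -9.0 kcal/mol to -6.1 kcal/mol holds eight of ten; among those counted, this step lies inside that span. As to a further step of the class, its reaction energy at B3LYP/def2-SVP less 7.4 kcal/mol stands for the one at B3LYP-D3(BJ)/def2-SVP, usually to within 1.6 kcal/mol, that span's farthest reach from its median; it is the shift's spread that the margin measures: how near either level comes to the true value is another matter. On this step: -59.6 kcal/mol less 7.4 kcal/mol gives -67.0 kcal/mol; the value computed at B3LYP-D3(BJ)/def2-SVP is -68.1 kcal/mol; 1.1 kcal/mol apart, inside the margin.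

How often such an estimate holds was counted on some computed cases of the class; for further cases it may hold less often.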